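Start with the drawing, and with the groups on and next to the reacting atoms: `O=[S@@:6]1[CH2:9][C:1](c2ccncc2)=[CH:8][CH2:2][O:3]1>>O=[S:6]=[O:3].c1cc([C:1](=[CH2:9])[CH:8]=[CH2:2])ccn1`. The step drawn here, read from left to right, is a retro-hetero-Diels-Alder loss of sulfur dioxide from a sultine to a diene. What do you see on the left? You see one molecule, the sultine `O=[S@@:6]1[CH2:9][C:1](c2ccncc2)=[CH:8][CH2:2][O:3]1`, with a six-membered ring of S6, C9, C1, C8, C2 and O3. S6 carries an oxygen outside the ring, drawn with a double bond, and S6 is a stereocentre as drawn. C9 and C2 are methylene groups: C9 sits on S6, and C2 sits on O3. What sits on C1? A pyridine ring, joined through the carbon across from its nitrogen. C8 carries one hydrogen and is joined to C1 by the ring's carbon-carbon double bond. And on the right? You have two molecules: sulfur dioxide `O=[S:6]=[O:3]` and the diene `[CH2:2]=[CH:8][C:1](=[CH2:9])c1ccncc1`, with the pyridine ring on C1. Which bonds are gone? C9-S6 and C2-O3 break, and the ring is lost. Which bonds are new? C9-C1 rises to a double bond, and C8-C2 rises to a double bond. C1-C8 drops to a single bond. O3-S6 rises to a double bond, which gives S6 two doubly bonded oxygens, O3 and the one drawn outside the ring. All energies are electronic energies in the gas phase; each reaction energy is taken between the separate, relaxed molecules of the two sides; both levels are run on one set of geometries, from B3LYP-D3(BJ)/def2-SVP. From B3LYP-D3(BJ)/def2-SVP to ωB97M-V/def2-TZVP this step's reaction energy goes from 16.5 kcal/mol to 9.9 kcal/mol: a shift of -6.6 kcal/mol. For this class (326 counted steps), the shift has its median at -5.8 kcal/mol; -6.9 kcal/mol to -4.1 kcal/mol holds eight of ten; this step is among those counted and lies inside that span. Given a further step of the class, the reaction energy at ωB97M-V/def2-TZVP is estimated as the one at B3LYP-D3(BJ)/def2-SVP less 5.8 kcal/mol, with a margin of 1.7 kcal/mol (how far the span above reaches from its median); it is the shift's spread that the margin measures: how near either level comes to the true value is another matter. On this step: 16.5 kcal/mol less 5.8 kcal/mol gives 10.7 kcal/mol, against 9.9 kcal/mol at ωB97M-V/def2-TZVP, a gap of 0.8 kcal/mol, inside the margin.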